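The problem as it is set. Take `C[C:3](=[C:5](N)N)/[C:1](N)=[CH:9]\C>>C[C:3]1=[C:1](N)[CH:9](C)[C:5]1(N)N`. How high is the barrier of this ring closure, and is the transition state early, central or late? The convention for the answer comes with it: unless something else is named, an energy here is an electronic energy at B3LYP-D3/TZVP in the gas phase, and a barrier is counted from the reactant as the data set optimised it on its own. The energies are the RGD1 data set's own, at B3LYP-D3/TZVP; the set assigned the saddle point to this reaction with a trained classifier and reports no path followed from it at a DFT level; bond orders and charges are ours, at B3LYP-D3(BJ)/def2-SVP on the data set's geometries.

I read the drawings before anything else. The reactant is one open chain. C5 carries two amino groups and is double-bonded to C3. C3 carries a methyl group and is single-bonded to C1. C1 carries one amino group and is double-bonded to C9, and C9 carries a methyl group and one hydrogen. The product is a ring of four carbons. So I commit: C5-C9 forms. C5-C3 drops to a single bond. C1-C3 rises to a double bond. C1-C9 drops to a single bond. Four atoms react, and they are the four atoms of the new ring. One molecule in, one molecule out.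

Now, how high? I have a forecast made from the structures alone. The forecaster reasoned that the amino lone pairs are spread over the whole diene in the reactant. It reasoned that this spreading would be lost in the product, where the carbon with two amino groups becomes saturated. That loss should make the closure unattractive in energy and should push the transition state up. The forecaster thought that amino groups at a diene end would ease the twisting of that end somewhat. The forecaster concluded that the barrier should be somewhat below that of the unsubstituted closure. For the new bond, the forecaster pictured the two ends as still twisting into place, so it expected a long contact.

I take the energies one at a time. For the climb, the calculation gives a 41.3 kcal/mol barrier in electronic energy at B3LYP-D3/TZVP in the gas phase (above the reactant as the data set optimised it on its own). On the barrier: the blind forecast of 38.0 kcal/mol for the barrier in electronic energy at B3LYP-D3/TZVP in the gas phase (above the reactant as the data set optimised it on its own) lies 3.3 kcal/mol under the calculated value. Between the two sides, the calculation gives a reaction energy of 16.7 kcal/mol in electronic energy at B3LYP-D3/TZVP in the gas phase (between the molecules of the two sides, each as the data set optimised it on its own). For the way back, it gives a 24.6 kcal/mol reverse barrier in electronic energy at B3LYP-D3/TZVP in the gas phase (above the product as the data set optimised it on its own).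

Next question: what does the new bond look like at the saddle point? The calculation shows C5-C9 measuring 2.25 Å at the transition state. On that distance: the forecast of 2.15 Å for C5-C9 is 0.10 Å shorter than the calculated value and counts as a hit.

How far have the bonds changed? I need a definition here: bond orders are Wiberg bond orders in the IAO basis and charges are IAO charges, at B3LYP-D3(BJ)/def2-SVP on the data set's geometries. The calculation finds C5-C9 with a bond order of 0.42 at the transition state. On its share: C5-C9 has made 44% of its change in bond order. The three ring bonds that were there from the beginning come next, and the calculation gives C5-C3 with a bond order of 1.14, C1-C3 with a bond order of 1.48 and C1-C9 with a bond order of 1.23.

What about the two ends that join? The calculation puts a charge of 0.26 e on C5 and a charge of -0.28 e on C9.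

Where does the saddle point stand between the two sides? By the calculation, the saddle point is central.

Answer: a barrier of 41.3 kcal/mol in electronic energy at B3LYP-D3/TZVP in the gas phase (above the reactant as the data set optimised it on its own); a central transition state.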